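`CC[C:2](=O)[O:3]/[C:8](C)=[N:9]/c1ccco1`

A: On the left, C2 carries an ethyl group and a carbonyl oxygen, and O3 links it to C8. C8 bears a methyl group and a double bond to N9, and N9 carries the furan ring. The whole step is `CC[C:2](=O)[O:3]/[C:8](C)=[N:9]/c1ccco1>>CC[C:2](=O)[N:9](c1ccco1)[C:8](C)=[O:3]`.

B: Which bonds change?

A: N9-C2 forms and O3-C2 breaks. C8-O3 rises to a double bond, and C8-N9 drops to a single bond.

A: As drawn, from left to right, this step is a Mumm rearrangement.

B: From the structures alone, what would one expect for the climb?

A: The forecaster reasoned that N9 should be a reasonably good nucleophile toward the electrophilic C2. The forecaster pictured a single concerted passage with partial charge separation. It judged that this passage would cost real energy yet stay accessible.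

B: And the end of the path?

A: The forecaster argued that a true carbonyl on C8 should be worth more than the carbon-nitrogen double bond it replaces. It expected the nitrogen of the product to delocalize well. It concluded that the step should run clearly downhill.

B: Then let us have the calculation. How high is the saddle point?

A: The level is ωB97M-V/def2-TZVP//B3LYP-D3(BJ)/def2-SVP in the gas phase, the energies are given in electronic energy and a barrier is counted from the reactant at its lowest located minimum, unless something else is named. The calculation arrives at a barrier that comes to 18.6 kcal/mol in electronic energy above the reactant at its lowest located minimum at ωB97M-V/def2-TZVP//B3LYP-D3(BJ)/def2-SVP in the gas phase. The blind forecast of 27.0 kcal/mol for the barrier in electronic energy above the reactant at its lowest located minimum at ωB97M-V/def2-TZVP//B3LYP-D3(BJ)/def2-SVP in the gas phase was 8.4 kcal/mol too high.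

B: What does zero-point energy do to that figure?

A: Including it, we reach a barrier that comes to 18.1 kcal/mol in electronic energy with zero-point energy above the reactant at its lowest located minimum at ωB97M-V/def2-TZVP//B3LYP-D3(BJ)/def2-SVP in the gas phase. Counting enthalpy, we reach a barrier that comes to 17.8 kcal/mol in enthalpy above the reactant at its lowest located minimum at ωB97M-V/def2-TZVP//B3LYP-D3(BJ)/def2-SVP in the gas phase.

B: And free energy?

A: The harmonic treatment yields a barrier that comes to 19.1 kcal/mol in free energy (harmonic, 1 atm) above the reactant at its lowest located minimum at ωB97M-V/def2-TZVP//B3LYP-D3(BJ)/def2-SVP in the gas phase. Treating the low modes after Grimme yields a barrier that comes to 18.6 kcal/mol in free energy (low modes after Grimme, 1 atm) above the reactant at its lowest located minimum at ωB97M-V/def2-TZVP//B3LYP-D3(BJ)/def2-SVP in the gas phase.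

B: Both of those refer to a pressure. What is the other reference?

A: A standard state is the reference at which a free energy is quoted, and for dissolved species that reference is a fixed concentration. On that footing the harmonic treatment yields a barrier that comes to 19.1 kcal/mol in free energy (harmonic, 1 M) above the reactant at its lowest located minimum at ωB97M-V/def2-TZVP//B3LYP-D3(BJ)/def2-SVP in the gas phase. The Grimme treatment yields a barrier that comes to 18.6 kcal/mol in free energy (low modes after Grimme, 1 M) above the reactant at its lowest located minimum at ωB97M-V/def2-TZVP//B3LYP-D3(BJ)/def2-SVP in the gas phase.

B: Where does the step lead?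

A: The path shows a -13.6 kcal/mol reaction energy in electronic energy between the minima at the two ends of the path at ωB97M-V/def2-TZVP//B3LYP-D3(BJ)/def2-SVP in the gas phase. The same path shows a -12.8 kcal/mol reaction energy in electronic energy between the minima at the two ends of the path at B3LYP-D3(BJ)/def2-SVP in the gas phase. The step has a -13.3 kcal/mol reaction energy in electronic energy between the reactant and the product, each at its lowest located minimum at ωB97M-V/def2-TZVP//B3LYP-D3(BJ)/def2-SVP in the gas phase. The blind forecast of -13.0 kcal/mol for the reaction energy in electronic energy between the reactant and the product, each at its lowest located minimum at ωB97M-V/def2-TZVP//B3LYP-D3(BJ)/def2-SVP in the gas phase was 0.3 kcal/mol too high, which counts as a hit.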